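Start with what the drawings alone can show. Both reactions begin from the same boron-nitrogen molecule, `[BH3-:5][NH3+:7]`, where B5 carries the hydrogen H5 and N7 carries the hydrogen H7. Its partner is `[O:3]=[CH:2]C1CC1` in the cyclopropyl member and `[CH2:2]=[O:3]` in the hydrogen member. Two bonds form, H5-C2 and H7-O3, and two break, H7-N7 and B5-H5, while C2-O3 drops to a single bond. The one thing changed is the group on C2: a cyclopropyl ring in one member, a plain hydrogen in the other. That group sits directly on an atom that gains a bond.

What might such a group do? The forecaster reasoned that the ring would conjugate with the carbonyl group and leave C2 a poorer target for the incoming hydride. It expected that conjugation to be lost at the transition state. The forecaster also reasoned that the ring would stand in the way of the partner approaching C2. The forecaster concluded that the hydrogen member would have the lower barrier. The forecaster judged the ring a weaker donor than a heteroatom lone pair, and it guessed a figure for the gap accordingly.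

Barriers are counted from the separated molecules; unless something else is named they are given in electronic energy, in the gas phase, at ωB97M-V/def2-TZVP//B3LYP-D3(BJ)/def2-SVP. The blind forecast that the hydrogen member would have the lower barrier holds: the barrier in electronic energy above the separated molecules at ωB97M-V/def2-TZVP//B3LYP-D3(BJ)/def2-SVP in the gas phase for the hydrogen member, 2.0 kcal/mol, is lower than that for the cyclopropyl member, 7.4 kcal/mol. On the size of the gap, the blind forecast of 3.0 kcal/mol for the gap by which the hydrogen member would lie below the other, both barriers taken in electronic energy above the separated molecules at ωB97M-V/def2-TZVP//B3LYP-D3(BJ)/def2-SVP in the gas phase, came out 2.4 kcal/mol too small. For the change of group on C2, the barrier in electronic energy above the separated molecules at ωB97M-V/def2-TZVP//B3LYP-D3(BJ)/def2-SVP in the gas phase of the cyclopropyl member lies 5.4 kcal/mol above that of the hydrogen member.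

A barrier alone says nothing about the structure at its top, and a sceptic wants to see that structure bond by bond. The bond orders are of Wiberg's kind, in the IAO basis and the charges are IAO charges, at B3LYP-D3(BJ)/def2-SVP. The transition state is early in both members.

The group stands on C2. The bonds to ask about now are H5-C2 and B5-H5, the two that carry H5. The two members are about the same in the share of its change in bond order that H5-C2 has made, the share of its change in bond order that B5-H5 has made, the charge on H7, the charge on N7, the charge on B5, the charge on H5 and the charge on O3, all at the transition state. How do those two bonds stand within each member? At the transition state of the cyclopropyl member, B5-H5 and H5-C2 are about equally far along, and B5-H5 and H5-C2 are about equally far along at the transition state of the hydrogen member.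

What of H7, on its way from N7 to O3? The share of its change in bond order that H7-N7 has made at the transition state of the cyclopropyl member, 31%, is larger than that at the transition state of the hydrogen member, 25%. On the oxygen side, H7-O3 has made 31% of its change in bond order at the transition state of the cyclopropyl member, and H7-O3 has made 26% of its change in bond order at the transition state of the hydrogen member. Do the two bonds of H7 stand apart inside a member? H7-O3 and H7-N7 are about equally far along at the transition state of the cyclopropyl member, and at the transition state of the hydrogen member, H7-O3 and H7-N7 are about equally far along.

How do the two hydrogens compare with each other? H5-C2 is further along than H7-O3 at the transition state of the hydrogen member, and B5-H5 is further along than H7-N7 at the transition state of the hydrogen member.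

What charge does the atom bearing the group carry at this point? The charge on C2 at the transition state of the hydrogen member, 0.07 e, is more negative than that at the transition state of the cyclopropyl member, 0.19 e.

Where does each reaction end? The reaction energy in electronic energy between the separate, relaxed molecules of the two sides at ωB97M-V/def2-TZVP//B3LYP-D3(BJ)/def2-SVP in the gas phase for the hydrogen member, -28.6 kcal/mol, is lower than that for the cyclopropyl member, -21.0 kcal/mol.

A sceptic also wants a second pair of barriers. The barrier in electronic energy above the separated molecules at B3LYP-D3(BJ)/def2-SVP in the gas phase for the cyclopropyl member, 2.3 kcal/mol, is higher than that for the hydrogen member, -4.0 kcal/mol.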